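On the left of `C[C:7](c1ccccc1)=[N+:5]=[N-:3].C1[CH:8]=[CH:6]1>>C[C@@:7]1(c2ccccc2)[N:5]=[N:3][C@H:6]2C[C@@H:8]12`, a methyl group and a phenyl group sit on C7, the carbon of the diazo unit, whose chain runs from C7 through N5 to N3, with a formal positive charge on N5 and a formal negative charge on N3. The partner is cyclopropene, `[CH:6]1=[CH:8]C1`: C6 and C8 are its two alkene carbons, each bearing one hydrogen, and a methylene carbon bridges them in a ring of three atoms. The step drawn here, read from left to right, is a 1,3-dipolar cycloaddition of a diazo compound to an alkene. The right side holds one bicyclic molecule, `C[C@@:7]1(c2ccccc2)[N:5]=[N:3][C@H:6]2C[C@H:8]21`. Two bonds are new on that side: C7-C8 and N3-C6. C7-N5 drops to a single bond, and C6-C8 drops to a single bond. A ring of five atoms contains C7, N5, N3, C6 and C8, and it shares the bond between C6 and C8 with the ring of three atoms. A double bond joins N5 and N3 in the product, where neither nitrogen carries a formal charge. C7 there bears the methyl group, the phenyl group, N5 and C8. The drawing assigns a configuration at C7, C6 and C8, three stereocentres, whereas the reactants are drawn with none. The comparison is of electronic energies in the gas phase; by reaction energy is meant the difference between the separate, relaxed molecules of the two sides; the two levels differ in how the energy is computed, not in the structures: the geometries are those of B3LYP-D3(BJ)/def2-SVP. From M06-2X/def2-TZVP to ωB97M-V/def2-TZVP this step's reaction energy goes from -56.6 kcal/mol to -62.4 kcal/mol, a shift of -5.8 kcal/mol. Over 719 counted steps of this class, the same change of level shifts the reaction energy by -4.3 kcal/mol in the median, by -4.9 kcal/mol to -3.6 kcal/mol in eight of ten; this step is among those counted and lies under that span. Given a further step of the class, take 4.3 kcal/mol off the value at M06-2X/def2-TZVP, and the result estimates that step's reaction energy at ωB97M-V/def2-TZVP, allowing 0.7 kcal/mol, that span's farthest reach from its median; what the margin covers is the shift's spread among the counted steps, not the error of either level. On this step: -56.6 kcal/mol less 4.3 kcal/mol gives -60.9 kcal/mol; the value computed at ωB97M-V/def2-TZVP is -62.4 kcal/mol, 1.5 kcal/mol away, outside the margin.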